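`F/[CH:4]=[CH:8]/[CH:3]=[CH2:1].O=C1C=CC(=O)[CH:6]=[C:2]1Br`

We start with the bonds. C1-C6 forms, and C4-C2 forms. Those are the two new bonds, and they join the diene `C=C/C=C/F` to the bromoquinone `O=C1C=CC(=O)C(Br)=C1`. Written with its labels, the whole step is `F/[CH:4]=[CH:8]/[CH:3]=[CH2:1].O=C1C=CC(=O)[CH:6]=[C:2]1Br>>O=C1C=CC(=O)[C@@H:6]2[CH2:1][CH:3]=[CH:8][C@H:4](F)[C@:2]12Br`.

Let us place the atoms. In the diene, C1 is the methylene end and C4 is the end that bears fluorine, with C3 and C8 between them. In the quinone, C2 carries bromine and C6 is its neighbour across the double bond. C1-C3 drops to a single bond, C8-C4 drops to a single bond, and C6-C2 drops to a single bond, while C3-C8 rises to a double bond. The product `O=C1C=CC(=O)[C@@:2]2(Br)[C@@H:4](F)[CH:8]=[CH:3][CH2:1][C@@H:6]12` has a new carbocycle of six atoms fused to the old one along C6-C2, with fluorine on C4 next to the bromine-bearing C2. At the saddle point the reacting atoms form a ring of six atoms, and its shape is endo.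

Now we need a convention for the energies, and we write it on the board once: barriers are counted from the separated molecules; unless something else is named they are given in electronic energy, in the gas phase, at B3LYP-D3(BJ)/def2-SVP. That is also the level at which the saddle point and the minima on both sides were optimised; every other level here is a single point on those structures.

What is open, then? How high is the barrier of this step? By how much does that number differ when we hand the same structures to another level? And what does each level say of the reaction energy?

We take the shifts, one level after another. Set against B3LYP-D3(BJ)/def2-SVP, PBE0-D3(BJ)/def2-SVP//B3LYP-D3(BJ)/def2-SVP lowers the barrier, counted from the separated molecules, by 2.6 kcal/mol, both in electronic energy in the gas phase. Next on our list, set against B3LYP-D3(BJ)/def2-SVP, ωB97X-D/def2-SVP//B3LYP-D3(BJ)/def2-SVP raises the barrier, counted from the separated molecules, by 3.8 kcal/mol, both in electronic energy in the gas phase.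

Then the barriers themselves, in the same order: with the saddle point and the minima on both sides kept as optimised at B3LYP-D3(BJ)/def2-SVP, the barrier in electronic energy above the separated molecules in the gas phase comes to 6.8 kcal/mol at B3LYP-D3(BJ)/def2-SVP, 4.2 kcal/mol at PBE0-D3(BJ)/def2-SVP and 10.6 kcal/mol at ωB97X-D/def2-SVP.

That leaves the reaction energies, which we keep apart from the barriers. At the geometry's own level the calculation finds a reaction energy in electronic energy between the separate, relaxed molecules of the two sides at B3LYP-D3(BJ)/def2-SVP in the gas phase that comes to -42.6 kcal/mol. The second level on our list has a reaction energy in electronic energy between the separate, relaxed molecules of the two sides at PBE0-D3(BJ)/def2-SVP//B3LYP-D3(BJ)/def2-SVP in the gas phase that comes to -51.9 kcal/mol. For the third we write down a reaction energy in electronic energy between the separate, relaxed molecules of the two sides at ωB97X-D/def2-SVP//B3LYP-D3(BJ)/def2-SVP in the gas phase that comes to -49.6 kcal/mol.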